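Let us put both reactions on the board, the cyano member as `N#C[C:3]#[N+:8][CH-:1][C:2](C(F)(F)F)=[O:4]>>N#C[c:3]1[n:8][cH:1][c:2](C(F)(F)F)[o:4]1` and the 2-furyl member as `FC(F)(F)[C:2](=[O:4])[CH-:1][N+:8]#[C:3]c1ccco1>>FC(F)(F)[c:2]1[o:4][c:3](-c2ccco2)[n:8][cH:1]1`. Each starts from an open chain. C3 is triple-bonded to N8, N8 carries a positive formal charge, and its neighbour C1 carries a negative formal charge. C1 is joined to C2, and C2 bears the trifluoromethyl group and the doubly bonded oxygen O4. C3-O4 forms, so a ring closes. C2-O4 drops to a single bond, C3-N8 drops to a double bond, and C1-C2 gains double-bond character. The product in both members has a five-membered ring.

The trifluoromethyl group on C2 is common to both reactions. One group differs, the group on C3: a cyano group in one member, a 2-furyl group in the other. It stands directly on a reacting atom, the carbon end of C3-O4.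

That leaves us with several open questions. What does this one change do to the barrier? What do the two transition states look like side by side? What happens at O4, the other end of the new bond? Where does each step end?

We take the barrier first. Energies are given in electronic energy at ωB97M-V/def2-TZVP//B3LYP-D3(BJ)/def2-SVP in the gas phase and a barrier is counted from the reactant at its lowest located minimum, unless something else is named. Between the two groups on C3, from the 2-furyl member to the cyano member the barrier in electronic energy above the reactant at its lowest located minimum at ωB97M-V/def2-TZVP//B3LYP-D3(BJ)/def2-SVP in the gas phase goes up by 1.5 kcal/mol, from 0.3 kcal/mol to 1.8 kcal/mol. We write a second pair of barriers beside these: the barrier in electronic energy above the reactant at its lowest located minimum at B3LYP-D3(BJ)/def2-SVP in the gas phase for the 2-furyl member, 1.7 kcal/mol, and that for the cyano member, 2.5 kcal/mol, are about the same.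

Now we turn to the transition states, and by bond order is meant the Wiberg bond order in the IAO basis, by charge the IAO charge, at B3LYP-D3(BJ)/def2-SVP. Where does each saddle point stand along the path? The transition state is early in both members. How far has C3-O4 come in each member, and what charge sits on C3? The two members are about the same in the share of its change in bond order that C3-O4 has made and the charge on C3, all at the transition state.

Let us step to the end of the path for a moment, with the ring closed. There, the reaction energy in electronic energy between the reactant and the product, each at its lowest located minimum at ωB97M-V/def2-TZVP//B3LYP-D3(BJ)/def2-SVP in the gas phase for the 2-furyl member, -45.5 kcal/mol, is higher than that for the cyano member, -50.1 kcal/mol.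

Back at the transition states, we look at O4, the atom that C3 is bonding to. In the calculation, the charge on O4 at the transition state of the cyano member, -0.40 e, is more positive than that at the transition state of the 2-furyl member, -0.45 e. Does the charge on O4 go along with the barrier here?

In this pair the lower barrier in electronic energy above the reactant at its lowest located minimum at ωB97M-V/def2-TZVP//B3LYP-D3(BJ)/def2-SVP in the gas phase goes with the more negative charge on O4 at the transition state.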